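At the reactant end of the path, before any bond has started to change, the step stands as drawn: `COC(=O)[C:2](C)=[N+:1]=[N-:4].COC[N:6]=[CH2:3]>>COC[N:6]1[N:4]=[N:1][C@:2](C)(C(=O)OC)[CH2:3]1`.

The step drawn here, read from left to right, is a 1,3-dipolar cycloaddition of a diazo compound to an imine.

What is the left-hand molecule? It is the diazo compound, with an open chain of three heavy atoms, C2, N1 and N4. C2 is double-bonded to N1, and N1 is double-bonded to N4. N1 carries the formal positive charge and N4 the formal negative charge. C2 bears no hydrogen: it holds a methyl group and a methyl ester group, and the carbonyl carbon of the ester is bonded directly to C2.

What is its partner? It is the imine, with C3 double-bonded to N6. C3 is a methylene end with no other substituent. N6 bears a methoxymethyl group, joined through that group's methylene carbon, so an oxygen stands one atom away from N6.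

Which atoms meet? The labels pair the ends of the two chains. C2-C3 forms between the substituted carbon of the diazo compound and the methylene end of the imine. N4-N6 forms between the terminal nitrogen of the diazo compound and the imine nitrogen. Two bonds form, and none breaks.

What becomes of the bonds already present? C2-N1 drops to a single bond. C3-N6 drops to a single bond. N1-N4 is drawn as a double bond on both sides of the arrow.

What does the product look like? It is a neutral ring of five atoms, two carbons and three nitrogens, running N6, N4, N1, C2, C3 and back to N6. The three nitrogens stand in an unbroken row. C2 now carries four different substituents: the methyl group, the ester group, N1 and C3. It is drawn with one definite configuration. C3 is a ring methylene between C2 and N6, and N6 still bears the methoxymethyl group.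

Which atoms take part at the saddle point? There the reacting atoms form a ring of five atoms, with C2 and N4 of the diazo compound reaching toward C3 and N6 of the imine.

A bond's progress is the share made of its change in Wiberg bond order from end to end of the path; the energies, electronic, in the gas phase, at B3LYP-D3(BJ)/def2-SVP, count from the complex of the two partners. The barrier comes to 25.6 kcal/mol, the reaction energy to -12.2 kcal/mol. At the saddle point C2-C3 measures 2.02 Å (bond order 0.48) and N4-N6 measures 2.14 Å (bond order 0.36).

At the saddle point the two forming bonds have come 40% of their way on the mean; its class, 53 steps computed alike, has a median of 37%, with eight of ten from 33% to 41%: this step lies at the upper edge of that span, within a point of its end. Up to a reaction energy of -14.6 kcal/mol, their median, these steps make up the more downhill half, with saddle points at a median of 34%; the other half at 40%: in this class the bonds have come less far at the saddle points of the more downhill steps; this step is of the less downhill half. Beside two other classes computed alike, from the most downhill on, each with its median reaction energy and the median of how far the bonds have come at its saddle points: 97 steps of the kind a gas-phase shift of a hydrogen from oxygen to silicon within the Lewis adduct of a silylene with a single water or alcohol molecule, the second half of the insertion into the O-H bond: -55.3 kcal/mol, 60%; this step's own class, 53 steps: -14.6 kcal/mol, 37%; 509 steps of the kind a Cope rearrangement: -2.0 kcal/mol, 49%.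

Over the steps of this step's class the bond in C2-C3's place is the further along at the saddle point in 60 of every 100, the one in N4-N6's place in 0; in 40 the two are level or no call can be made; in this step C2-C3 is the further along. In this step's class the bonds have come within 4 points of the class's median in eight of ten or more of the steps: so much to allow for on a next step of the class; less far the more downhill that next step is.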